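The bonds to make and to break, by atom label, come straight off this drawing: `C[C:1](c1ccccc1)=[N+:2]=[N-:3].N#C[C:6]#[CH:9]>>C[C@:1]1(c2ccccc2)[N:2]=[N:3][CH:9]=[C:6]1C#N`. As drawn, from left to right, this step is a 1,3-dipolar cycloaddition of a diazo compound to an alkyne. Two bonds form, C1-C6 and N3-C9, and the drawing has none that breaks. C1-N2 drops to a single bond, and C6-C9 drops to a double bond.

On the left stand two molecules. The diazo compound has C1 carrying a methyl group and a phenyl ring, with a double bond to N2. N2 bears a formal plus charge and has a double bond to the end atom N3, which bears a formal minus charge. The alkyne has its triple bond between C6 and C9; C6 carries a cyano group and C9 carries one hydrogen.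

On the right stands one neutral molecule, a ring of five atoms that runs C1, N2, N3, C9, C6. The ring holds a nitrogen-nitrogen double bond between N2 and N3. C1 now has four different partners: the methyl group, the phenyl ring, N2 and C6. The product is drawn as one of its two mirror-image forms. C9 keeps its hydrogen and C6 keeps its cyano group.

The energies are electronic, in the gas phase; each reaction energy is taken between the separate, relaxed molecules of the two sides; the two levels differ in how the energy is computed, not in the structures: the geometries are those of B3LYP-D3(BJ)/def2-SVP. At B3LYP/def2-SVP this step's reaction energy is -41.7 kcal/mol; at B3LYP-D3(BJ)/def2-SVP it is -49.7 kcal/mol, a shift of -8.0 kcal/mol. Over 479 counted steps of this class, the shift has its median at -7.3 kcal/mol; -9.5 kcal/mol to -5.5 kcal/mol holds eight of ten; this step is among those counted and lies inside that span. Given a further step of the class, its reaction energy at B3LYP/def2-SVP less 7.3 kcal/mol stands for the one at B3LYP-D3(BJ)/def2-SVP, with a margin of 2.2 kcal/mol (how far that span reaches from its median); the margin tells how well the one level can stand in for the other in this class, not how accurate either is. This step by the rule: -41.7 kcal/mol less 7.3 kcal/mol comes to -49.0 kcal/mol; the value computed at B3LYP-D3(BJ)/def2-SVP is -49.7 kcal/mol; the two values lie 0.7 kcal/mol apart, inside the margin.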